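The question is which bonds change between the labelled atoms in the step `CCOC(=O)[C:2]1=[C:5](C)[O:10][C:6](=[O:4])[C:1]1=[O:8]>>CCOC(=O)[C:2]([C:5](C)=[O:10])=[C:1]=[O:8].[C-:6]#[O+:4]`, and which groups sit at those atoms. As drawn, from left to right, this step is a loss of carbon monoxide from a furan-2,3-dione to an alpha-oxoketene.

C2 bears the ethyl ester group and C5 bears a methyl group, and a ring double bond joins these two carbons. C5 is also bonded to the ring oxygen O10, which links it to the carbonyl carbon C6 with its oxygen O4. C6 is bonded to C1, a ketone carbon with its oxygen O8, and C1 is bonded to C2. The ring of `CCOC(=O)[C:2]1=[C:5](C)[O:10][C:6](=[O:4])[C:1]1=[O:8]` has five atoms, four carbons and one oxygen. Two bonds break, O10-C6 and C6-C1. C6 leaves with O4 as `[C-:6]#[O+:4]`. C6-O4 rises to a triple bond. The open chain that remains is `CCOC(=O)[C:2](=[C:1]=[O:8])[C:5](C)=[O:10]`. In it O10-C5 rises to a double bond and C2-C5 drops to a single bond. C5, with O10 and its methyl group, is an acetyl group on C2. C1-C2 rises to a double bond, and C2, C1 and O8 form the ketene unit.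

A barrier is counted from the reactant at its lowest located minimum; the structures are the gas-phase ones throughout, and a solvent model is laid on them in single-point calculations; one level serves throughout, B3LYP-D3(BJ)/def2-SVP, and the energies are electronic. From a conductor-like polarizable continuum model of acetonitrile to the SMD (solvation model based on density) continuum model of acetonitrile this step's barrier goes from 31.9 kcal/mol to 33.1 kcal/mol: the change of model shifts the barrier by +1.2 kcal/mol. Among the steps counted for the class, 368 in all, eight of ten shifts lie from +0.9 kcal/mol to +1.5 kcal/mol, around a median of +1.2 kcal/mol; this step, itself counted, lies within that span. If a further step of this class is in question, the barrier in the SMD model of acetonitrile is estimated as the one in the conductor-like model of acetonitrile plus 1.2 kcal/mol, plus or minus 0.3 kcal/mol (so far does the span reach from its median); the margin takes up the spread of the shift: how near a continuum model comes to a real solvent is another matter. Put to this step, the rule gives 31.9 kcal/mol plus 1.2 kcal/mol, or 33.1 kcal/mol: to the tenth the barrier computed in the SMD model of acetonitrile; had nothing been added, 1.2 kcal/mol would lie between the two.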